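Start with what sits at the reacting atoms in `C/[C:1](=[CH:9]/[C:6](c1cccnc1)=[O:5])[O:3][SiH3:2]>>C[C:1](/[CH:9]=[C:6](/c1cccnc1)[O:5][SiH3:2])=[O:3]`: a methyl group on C1, one hydrogen on C9, and on C6 a pyridine ring, joined through a ring carbon with one further ring carbon between it and the ring nitrogen. The step drawn here, read from left to right, is a 1,5-shift of a silyl group between the two oxygens of a silyl enol ether of a 1,3-dicarbonyl compound. What is the reactant? You see a silyl enol ether: C1 is double-bonded to C9 and carries O3, O3 carries Si2, and Si2 has three hydrogens. C6 is a ketone carbon, with O5 as its oxygen. And the product? It is the silyl enol ether of the other carbonyl group: C1 is now the ketone carbon, and O5 carries the silyl group. Which bonds change? Si2 passes from O3 to O5, so the O3-Si2 bond breaks and the O5-Si2 bond forms. C1-O3 rises to a double bond, and O5-C6 drops to a single bond. In the chain between them, C9-C1 drops to a single bond, and C6-C9 rises to a double bond. Barriers are told in electronic energy, at B3LYP-D3(BJ)/def2-SVP; as its zero a barrier has the reactant at its lowest located minimum; no structure was relaxed in a solvent model: each such model acts on the gas-phase geometries as they are. This step's barrier stands at 3.3 kcal/mol in a conductor-like polarizable continuum model of acetonitrile and at 3.1 kcal/mol in the SMD (solvation model based on density) continuum model of acetonitrile; that makes a shift of -0.2 kcal/mol. Looking at all 171 counted steps of this class, the shifts centre on a median of -0.2 kcal/mol, with eight of ten inside -0.3 kcal/mol to -0.2 kcal/mol; this step, itself counted, lies at the upper edge of that span. Turning to a further step of this class, the class's rule gives that step's barrier in the SMD model of acetonitrile as the one in the conductor-like model of acetonitrile less 0.2 kcal/mol, the margin being 0.1 kcal/mol (so far does the span reach from its median); the margin tells how well the one model's barrier can stand in for the other's, nothing on either model's accuracy. Put to this step, the rule gives 3.3 kcal/mol less 0.2 kcal/mol, or 3.1 kcal/mol: to the tenth the barrier computed in the SMD model of acetonitrile; with nothing taken off the gap would be 0.2 kcal/mol.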